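Let's look at the one thing we change: the ring on the methylene carbon. In one partner it is a 2-pyridyl ring, `C#CCc1ccccn1`, with a ring nitrogen beside the point of attachment. In the other it is a 2-fluorophenyl ring, `C#CCc1ccccc1F`, with a fluorine on the ring carbon at that place. The second partner, `CSO`, is shared.

Here is the 2-pyridyl reaction with its atoms labelled: `c1ccc(C[C:8]#[CH:7])nc1.C[S:9][OH:3]>>C[S@@:9](/[CH:7]=[CH:8]/Cc1ccccn1)=[O:3]`. The 2-fluorophenyl reaction carries the same labels. We read off two bonds that form, C8-H3 and C7-S9, and one that breaks, O3-H3. H3 passes from O3 to C8, and S9 ends up on C7. S9, O3 and H3 all sit on the second partner. C7, the terminal carbon, is bonded to C8 and stands at the end of the chain. So the ring sits on none of the reacting atoms: the methylene carbon stands between the ring and C8.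

What does a change at that distance do? Does the barrier move at all, and in which direction? Which of the three bonds responds, if any does?

For the numbers, energies are given in electronic energy at ωB97M-V/def2-TZVP//B3LYP-D3(BJ)/def2-SVP in the gas phase and a barrier is counted from the complex of the two partners, unless something else is named. Between our two reactions, from the 2-fluorophenyl member to the 2-pyridyl member the barrier in electronic energy above the complex of the two partners at ωB97M-V/def2-TZVP//B3LYP-D3(BJ)/def2-SVP in the gas phase goes up by 1.9 kcal/mol, from 23.1 kcal/mol to 25.0 kcal/mol.

Now we look at each transition state. We start with C8-H3, the bond at the carbon beside the methylene group. Where does it stand, and where do C7-S9 and O3-H3 stand? For the progress of these bonds, bond orders are Wiberg bond orders in the IAO basis, at B3LYP-D3(BJ)/def2-SVP. The two members are about the same in the C8-H3 distance, the C7-S9 distance, the O3-H3 distance, the share of its change in bond order that C8-H3 has made and the share of its change in bond order that C7-S9 has made, all at the transition state.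

How far has O3-H3 come? O3-H3 has made 36% of its change in bond order at the transition state of the 2-fluorophenyl member, and O3-H3 has made 31% of its change in bond order at the transition state of the 2-pyridyl member. Each member also has its own ordering of the bonds. At the transition state of the 2-fluorophenyl member, O3-H3 and C8-H3 are about equally far along, and at the transition state of the 2-pyridyl member, C7-S9 is further along than O3-H3.

Where on the path do these structures stand? The transition state is early in both members.

And where does the step end? In the calculation, the reaction energy in electronic energy between the minima at the two ends of the path at ωB97M-V/def2-TZVP//B3LYP-D3(BJ)/def2-SVP in the gas phase for the 2-pyridyl member, -22.2 kcal/mol, is higher than that for the 2-fluorophenyl member, -24.0 kcal/mol.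

We close with a second pair of barriers, to hold beside the pair we began with. The 2-fluorophenyl member shows a barrier for the 2-fluorophenyl member of 20.6 kcal/mol in electronic energy above the complex of the two partners at B3LYP-D3(BJ)/def2-SVP in the gas phase. The 2-pyridyl member comes to a barrier for the 2-pyridyl member of 23.2 kcal/mol in electronic energy above the complex of the two partners at B3LYP-D3(BJ)/def2-SVP in the gas phase.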